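Student: A paper quotes one barrier for this allyl vinyl ether; how does that number differ from one level of theory to another?

Tutor: Begin with the molecule as drawn, `Clc1cccc(/[CH:3]=[CH:2]\[O:1][CH2:8][CH:5]=[CH2:4])c1`. The oxygen O1 links two pieces. On one side it is bonded to C2, which is doubly bonded to C3, and C3 carries the chlorophenyl ring, with the chlorine meta to the point of attachment. On the other side O1 is bonded to the methylene carbon C8, then comes C5, then the terminal methylene carbon C4. Count along the chain: C3, C2, O1, C8, C5, C4. The two ends of that chain are C3 and C4.

Now the product, `Clc1cccc([C@H:3]([CH2:4][CH:5]=[CH2:8])[CH:2]=[O:1])c1`. C3-C4 forms, and O1-C8 breaks. C2-O1 rises to a double bond, which gives the aldehyde group, and C8-C5 rises to a double bond, the new terminal alkene. C3-C2 drops to a single bond, and C5-C4 drops to a single bond. C3 now holds four different groups: the aryl ring, the aldehyde carbon, the allyl chain and a hydrogen. At the saddle point the reacting atoms form a ring of six atoms, in a chair shape.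

How high is that saddle point above the starting ether, and what does the step give back? To speak of energies we need a convention: barriers are counted from the reactant at its lowest located minimum; unless something else is named they are given in electronic energy, in the gas phase, at B3LYP-D3(BJ)/def2-SVP. At the geometry's own level the climb comes out as a 25.2 kcal/mol barrier in electronic energy above the reactant at its lowest located minimum at B3LYP-D3(BJ)/def2-SVP in the gas phase. The two sides of the step are separated by a reaction energy of -12.8 kcal/mol in electronic energy between the separate, relaxed molecules of the two sides at B3LYP-D3(BJ)/def2-SVP in the gas phase.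

The saddle point and the minima on both sides were optimised at that level only; every other level is a single point on those structures. What do they say?

Take the same basis set with another functional. The calculation finds a 28.6 kcal/mol barrier in electronic energy above the reactant at its lowest located minimum at PBE0-D3(BJ)/def2-SVP//B3LYP-D3(BJ)/def2-SVP in the gas phase. Against the starting value, going from B3LYP-D3(BJ)/def2-SVP to PBE0-D3(BJ)/def2-SVP//B3LYP-D3(BJ)/def2-SVP, in electronic energy in the gas phase, raises the barrier, counted from the reactant at its lowest located minimum, by 3.4 kcal/mol. With the other basis set, going from B3LYP-D3(BJ)/def2-SVP to PBE0-D3(BJ)/def2-TZVP//B3LYP-D3(BJ)/def2-SVP, in electronic energy in the gas phase, raises the barrier, counted from the reactant at its lowest located minimum, by 2.6 kcal/mol.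

Next come the two levels of the following family. One yields a 31.9 kcal/mol barrier in electronic energy above the reactant at its lowest located minimum at M06-2X/6-31G(d)//B3LYP-D3(BJ)/def2-SVP in the gas phase, and here going from B3LYP-D3(BJ)/def2-SVP to M06-2X/6-31G(d)//B3LYP-D3(BJ)/def2-SVP, in electronic energy in the gas phase, raises the barrier, counted from the reactant at its lowest located minimum, by 6.7 kcal/mol. Its reaction energy appears as a reaction energy of -13.5 kcal/mol in electronic energy between the separate, relaxed molecules of the two sides at M06-2X/6-31G(d)//B3LYP-D3(BJ)/def2-SVP in the gas phase. The other has a 32.4 kcal/mol barrier in electronic energy above the reactant at its lowest located minimum at M06-2X/def2-TZVP//B3LYP-D3(BJ)/def2-SVP in the gas phase, beside a reaction energy of -12.8 kcal/mol in electronic energy between the separate, relaxed molecules of the two sides at M06-2X/def2-TZVP//B3LYP-D3(BJ)/def2-SVP in the gas phase.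

One level remains, and for it going from B3LYP-D3(BJ)/def2-SVP to ωB97X-D/def2-TZVP//B3LYP-D3(BJ)/def2-SVP, in electronic energy in the gas phase, raises the barrier, counted from the reactant at its lowest located minimum, by 6.4 kcal/mol.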